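`[CH3:9][OH:8].C[C:3](C)=[N:1]c1c(F)c(F)c(F)c(F)c1F`

On the imine, the carbon C3 carries two methyl groups and has a double bond to N1, and N1 carries a six-membered benzene ring with a fluorine on each of the five carbons that are free to hold one. On the alcohol, which is methanol, the carbon C9 carries three hydrogens and the oxygen O8, and O8 carries one hydrogen. Two of these hydrogens are named here after the atoms they start on: H9 sits on C9 and H8 sits on O8. The reaction as drawn is `[CH3:9][OH:8].C[C:3](C)=[N:1]c1c(F)c(F)c(F)c(F)c1F>>[CH2:9]=[O:8].C[CH:3](C)[NH:1]c1c(F)c(F)c(F)c(F)c1F`. The step drawn here, read from left to right, is an uncatalysed transfer of two hydrogens from an alcohol to an imine.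

Six atoms take part in the bond changes: C9, O8, H8 and H9 from methanol, C3 and N1 from the imine. On the methanol side, H9-C9 breaks and O8-H8 breaks. On the imine side, H9-C3 forms and H8-N1 forms. The hydrogen taken from carbon lands on carbon, and the hydrogen taken from oxygen lands on nitrogen. C9-O8 rises to a double bond and C3-N1 drops to a single bond. The two methyl groups on C3 and the fluorinated ring on N1 stay attached as drawn, and every fluorine stays on its ring carbon. The products are formaldehyde, where C9 bears two hydrogens and a double bond to O8, and a secondary amine. In that amine, C3 now bears the former H9 as its fourth substituent, making an isopropyl group on nitrogen, and N1 now bears the former H8 next to the fluorinated ring.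

Barriers from the separated molecules, in electronic energy, in the gas phase, on geometries optimised at B3LYP-D3(BJ)/def2-SVP. This step's barrier reads 23.5 kcal/mol at B3LYP-D3(BJ)/def2-SVP and 34.8 kcal/mol at ωB97M-V/def2-TZVP, a move by +11.3 kcal/mol. For that change the class's median is +10.6 kcal/mol over 50 steps computed alike; eight of ten lie between +10.3 kcal/mol and +12.3 kcal/mol; this step lies inside that span. The barrier at B3LYP-D3(BJ)/def2-SVP with the class's median added came within 1.7 kcal/mol of the barrier at ωB97M-V/def2-TZVP in eight of ten or more of these steps: allow for as much on a next step of the class. For this step too the sum came within the allowance: 34.1 kcal/mol, 0.7 kcal/mol from its barrier at ωB97M-V/def2-TZVP; with nothing added the two barriers lie 11.3 kcal/mol apart; this step is itself among the 50 steps counted.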